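Question: for the step `O[O-:1].C[S+:7](C)[CH2:5]c1ccccc1>>O[O:1][CH2:5]c1ccccc1.C[S:7]C`, what does "the barrier" come to, and on what does the quoted figure depend?

Answer. Read the structures as drawn. In `O[O-:1]` the atom O1 carries the negative formal charge and is bonded to a hydroxyl oxygen. In `C[S+:7](C)[CH2:5]c1ccccc1` the atom S7 carries the positive formal charge and holds two methyl groups beside C5. C5 is a methylene carbon, and its other neighbour is a phenyl ring. The bond O1-C5 forms and the bond C5-S7 breaks, which leaves `OOCc1ccccc1` and `CSC`, both drawn free of formal charge. Two questions are open. From which starting point is the height of the saddle point counted? What do other levels of theory give on the same geometries?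

A convention comes before any figure: energies are given in electronic energy at ωB97M-V/def2-TZVP//B3LYP-D3(BJ)/ma-def2-SVP (with p functions on hydrogen) in a conductor-like polarizable continuum model of acetonitrile, unless something else is named, and a barrier is counted from the separated molecules; the geometries were optimised in that medium too. For this convention the calculation gives a barrier in electronic energy above the separated molecules at ωB97M-V/def2-TZVP//B3LYP-D3(BJ)/ma-def2-SVP (with p functions on hydrogen) in a conductor-like polarizable continuum model of acetonitrile that comes to 4.0 kcal/mol.

Now the starting point. An anion and a cation meet here, two partners of opposite formal charge. What does the count give from another zero? The same saddle point has a barrier in electronic energy above the complex of the two partners at ωB97M-V/def2-TZVP//B3LYP-D3(BJ)/ma-def2-SVP (with p functions on hydrogen) in a conductor-like polarizable continuum model of acetonitrile that comes to 15.9 kcal/mol. How far apart do the two zeros lie at the level of the geometry itself? There, counted from the complex of the two partners the barrier in electronic energy at B3LYP-D3(BJ)/ma-def2-SVP (with p functions on hydrogen) in a conductor-like polarizable continuum model of acetonitrile is 8.0 kcal/mol higher than counted from the separated molecules. One caution: in a basis of this size each partner borrows the other's basis functions once the two are close, which lowers the complex and the transition state by a few kcal/mol against the separated molecules (basis-set superposition).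

Now the level of theory. The structures stay as they are. Set side by side, on the geometries optimised at B3LYP-D3(BJ)/ma-def2-SVP (with p functions on hydrogen), the saddle point's and those of the minima on both sides, the barrier in electronic energy above the separated molecules in a conductor-like polarizable continuum model of acetonitrile comes to 2.6 kcal/mol at B3LYP-D3(BJ)/ma-def2-SVP (with p functions on hydrogen), 4.4 kcal/mol at M06-2X/def2-TZVP, 1.7 kcal/mol at PBE0-D3(BJ)/def2-TZVP and 4.0 kcal/mol at ωB97M-V/def2-TZVP.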